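`OC[c:7]1nc[cH:2][n:8][n:4]1.CC(C)(OC(F)(F)F)[C:3]#[CH:1]`

The bonds to make are C7-C1 and C2-C3, and the bonds to break are C7-N4 and N8-C2, in this reaction: `OC[c:7]1nc[cH:2][n:8][n:4]1.CC(C)(OC(F)(F)F)[C:3]#[CH:1]>>CC(C)(OC(F)(F)F)[c:3]1[cH:2]cn[c:7](CO)[cH:1]1.[N:8]#[N:4]`. The molecule on the left is a six-membered ring with three nitrogens and a hydroxymethyl group on C7. N4 and N8 sit next to each other in that ring, and C2 carries a hydrogen. In the alkyne, C1 is the end carbon with its hydrogen. C3 is the inner carbon, and it carries a carbon with two methyl groups and a trifluoromethoxy group. N4 and N8 leave as dinitrogen, and C1 and C3 end up in a new six-membered ring with one nitrogen.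

As drawn, from left to right, this step is a Diels-Alder reaction of a triazine or pyridazine with an alkyne in which dinitrogen leaves in the same kinetic step. From the saddle point the path followed at this level leads down to the aromatic ring and dinitrogen and passes the bicyclic adduct's geometry without stopping at a minimum.

Anyone planning this reaction has two plain questions. How high is the barrier, and what figure does each other level give for it? The saddle point and the minima on both sides were optimised at B3LYP-D3(BJ)/def2-SVP, and each other level here is a single point on those structures. What follows is electronic energy at B3LYP-D3(BJ)/def2-SVP in the gas phase, with each barrier counted from the separated molecules, wherever nothing else is named. The calculation arrives at a barrier of 15.0 kcal/mol at B3LYP-D3(BJ)/def2-SVP in the gas phase, in electronic energy, above the separated molecules. For the whole change it has a reaction energy of -101.1 kcal/mol at B3LYP-D3(BJ)/def2-SVP in the gas phase, in electronic energy, between the separate, relaxed molecules of the two sides.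

Next comes a change of basis set, to B3LYP-D3(BJ)/def2-TZVP. Single points on the saddle point and the minima give a barrier of 20.1 kcal/mol at B3LYP-D3(BJ)/def2-TZVP//B3LYP-D3(BJ)/def2-SVP in the gas phase, in electronic energy, above the separated molecules. For the whole change they give a reaction energy of -99.7 kcal/mol at B3LYP-D3(BJ)/def2-TZVP//B3LYP-D3(BJ)/def2-SVP in the gas phase, in electronic energy, between the separate, relaxed molecules of the two sides. With B3LYP-D3(BJ)/def2-SVP as the reference, B3LYP-D3(BJ)/def2-TZVP//B3LYP-D3(BJ)/def2-SVP gives a barrier, counted from the separated molecules, that is 5.1 kcal/mol higher, in electronic energy in the gas phase.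

The remaining level brings in another functional, PBE0-D3(BJ)/def2-SVP, on the basis set of the geometry's own level. Its single points give a barrier of 12.1 kcal/mol at PBE0-D3(BJ)/def2-SVP//B3LYP-D3(BJ)/def2-SVP in the gas phase, in electronic energy, above the separated molecules. For the whole change they give a reaction energy of -102.8 kcal/mol at PBE0-D3(BJ)/def2-SVP//B3LYP-D3(BJ)/def2-SVP in the gas phase, in electronic energy, between the separate, relaxed molecules of the two sides. With B3LYP-D3(BJ)/def2-SVP as the reference, PBE0-D3(BJ)/def2-SVP//B3LYP-D3(BJ)/def2-SVP gives a barrier, counted from the separated molecules, that is 2.9 kcal/mol lower, in electronic energy in the gas phase.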